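What could the forecaster see, and what not? It saw drawn structures, the list of bonds that change, the level and the medium, and it saw no number from the calculation. The reactant is `C=C/[CH:3]=[CH:1]\[CH:6]=[CH:4]/[CH2:2]c1ccco1` and the product is `C=C[CH2:3]/[CH:1]=[CH:6]\[CH:4]=[CH:2]\c1ccco1`. Reading the labels, H2 sits on C2, the carbon that carries the furan ring, and it must move to C3, the carbon that carries the vinyl group. The new bond H2-C3 forms and H2-C2 breaks. Between those two carbons runs the chain through C1, C6 and C4. C6-C1 and C2-C4 each rise to a double bond, while C1-C3 and C4-C6 each drop to a single bond.

From this picture, what could be inferred about the transition state? The forecaster pictured a cyclic array with the hydrogen bridging C2 and C3 roughly midway. It reasoned that conjugation of the new diene with the furan ring should slightly outweigh the vinyl conjugation lost, and that the step would be nearly balanced. The transition state should then be central, with H2-C2 only marginally longer than H2-C3. For the height of the pass, the forecaster started from the unsubstituted pentadiene shift. It reasoned that the furan ring on C2 and the vinyl group on C3 would each help delocalize electron density and take something off that barrier. It also thought that thermal corrections would shave off a further amount, since a carbon-hydrogen stretch would be lost at the transition state.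

What has to be established before any of that can be tested? One needs to ask whether a single saddle point really joins the two ends. The calculation finds a single imaginary frequency of 1495i cm-1, and the path runs in one stage. Energies come next. What follows is enthalpy at ωB97M-V/def2-TZVP on geometries from B3LYP-D3(BJ)/def2-SVP in the gas phase wherever nothing else is named, with each barrier counted from the reactant at its lowest located minimum.

How far apart do the two ends lie? Between them the calculation gives a reaction energy of -1.1 kcal/mol in enthalpy between the separate, relaxed molecules of the two sides at ωB97M-V/def2-TZVP//B3LYP-D3(BJ)/def2-SVP in the gas phase. And how high is the pass? The step comes out with a barrier in enthalpy above the reactant at its lowest located minimum at ωB97M-V/def2-TZVP//B3LYP-D3(BJ)/def2-SVP in the gas phase that comes to 35.1 kcal/mol. The blind forecast of 31.0 kcal/mol for the barrier in enthalpy above the reactant at its lowest located minimum at ωB97M-V/def2-TZVP//B3LYP-D3(BJ)/def2-SVP in the gas phase was 4.1 kcal/mol too low.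

An energy says nothing yet about where the hydrogen stands, so the geometry has to be asked separately. Take the bond that breaks. The path has H2-C2 measuring 1.10 Å at the reactant end of the path, and then H2-C2 measuring 1.41 Å at the transition state. The forecast of 1.45 Å for H2-C2 was 0.04 Å too long, which counts as a hit. For the bond that forms, the calculation has H2-C3 measuring 1.49 Å and H2-C3 measuring 1.11 Å at the product end of the path. The blind forecast of 1.42 Å for H2-C3 at the transition state was 0.07 Å too short, which counts as a hit. Set side by side, H2-C3 at the transition state, 1.49 Å, is longer than H2-C2, 1.41 Å. The forecast that H2-C2 would be marginally the longer of the two does not hold.

Distances alone leave the bonding open, and the chain has to be consulted too. By bond order is meant the Wiberg bond order in the IAO basis, by charge the IAO charge, at B3LYP-D3(BJ)/def2-SVP. The optimised structure has H2-C2 with a bond order of 0.47 at the transition state and H2-C3 with a bond order of 0.41. Of the chain's bonds, the pair headed for double bonds appears as C2-C4 with a bond order of 1.32 and C6-C1 with a bond order of 1.49. The pair headed for single bonds appears as C4-C6 with a bond order of 1.44 and C1-C3 with a bond order of 1.31.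

Does charge travel with the hydrogen? The calculation has 0.15 e on H2 at the reactant end of the path and 0.14 e on H2 at the transition state. The carbon it leaves carries -0.25 e on C2 at the reactant end of the path and -0.21 e on C2 at the transition state. The carbon it reaches carries -0.14 e on C3 at the reactant end of the path and -0.20 e on C3 at the transition state.

How do the two bonds to the hydrogen move along the path? Along the path H2-C2 and H2-C3 change together. How far have they come? H2-C2 has covered 50% of the way to its product bond order at the transition state, and H2-C3 has covered 44% of the way to its product bond order. On average the two forming and breaking bonds stand at 47% of their change in bond order, with a synchronicity of 0.94 at the transition state.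

That leaves the position of the saddle point on the path. The blind forecast that the transition state would be central holds: the transition state is central.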